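Bonds to make and break, reading `C/[N:4]=[C:3](C)/[CH:6]=[CH:8]\[O:5][SiH:1](C)C>>C[N:4](/[C:3](C)=[CH:6]\[CH:8]=[O:5])[SiH:1](C)C` from left to right: N4-Si1 forms and O5-Si1 breaks. As drawn, from left to right, this step is a 1,5-shift of a silyl group from oxygen to nitrogen.

Start with the reactant, `C/[N:4]=[C:3](C)/[CH:6]=[CH:8]\[O:5][SiH:1](C)C`. It is one open molecule built on a chain of five atoms, N4, C3, C6, C8 and O5, with silicon at the oxygen end. N4 carries a methyl group and is doubly bonded to C3, and that end of the chain is an imine. C3 carries a methyl group of its own and is singly bonded to C6. C6 and C8 each carry one hydrogen and share a double bond. C8 is singly bonded to O5, and O5 is singly bonded to Si1. Si1 carries one hydrogen and two methyl groups.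

Those three groups on silicon stay where they are, and so do the methyl groups on N4 and C3. The hydrogens on C6 and C8 stay as well. Each side of the arrow is one molecule with the same atoms.

Along the chain, four bonds change as well. N4-C3 drops to a single bond. C3-C6 rises to a double bond. C6-C8 drops to a single bond. C8-O5 rises to a double bond. The chain holds two double bonds on each side of the arrow, in different positions.

What is new in the product, `C/[C:3](=[CH:6]/[CH:8]=[O:5])[N:4](C)[SiH:1](C)C`: N4 now bears its methyl group, C3 and Si1, all by single bonds. C8 is now an aldehyde carbon, with O5 as its carbonyl oxygen, and O5 bears no silicon. C3 now bears its methyl group and N4 and is doubly bonded to C6.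

Both barriers count from the reactant at its lowest located minimum, at B3LYP-D3(BJ)/def2-SVP in the gas phase, with geometries and harmonic frequencies of that level; in this class one molecule passes through the saddle point.

The energy that vibrations keep at absolute zero, the zero-point energy, differs between starting point and saddle point: that difference is added.

The barrier goes from 8.4 kcal/mol in electronic energy to 9.1 kcal/mol with zero-point energy: by +0.7 kcal/mol.

46 reactions of the class are counted: their median correction is +0.5 kcal/mol, and four of five run from +0.3 kcal/mol to +0.9 kcal/mol.

Among these reactions a correction of +0.5 kcal/mol brought the electronic barrier to the one with zero-point energy, within a margin of 0.4 kcal/mol, in at least four cases in five.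

For this reaction the sum is 8.9 kcal/mol, the computed barrier 9.1 kcal/mol: a gap of 0.2 kcal/mol, inside the margin.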